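`C[C:2]1=[C:3](c2ccncc2)[CH2:5][C:4](=[O:6])[CH2:8]1`

Both reactants are five-membered rings that hold a ketone and one double bond. The carbonyl carbon C4 stands between the methylene carbons C5 and C8, and the double bond joins C2, which bears a methyl group, to C3. C3 carries the group that varies: a 4-pyridyl ring in `C[C:2]1=[C:3](c2ccncc2)[CH2:5][C:4](=[O:6])[CH2:8]1` and a tert-butyl group in `C[C:2]1=[C:3](C(C)(C)C)[CH2:5][C:4](=[O:6])[CH2:8]1`. In the one step of each reaction, C5-C4 and C8-C4 break, and C4 leaves with O6 as carbon monoxide. C5-C3 and C2-C8 rise to double bonds, C4-O6 rises to a triple bond, and C3-C2 drops to a single bond. The change therefore sits on an atom of the diene that forms, bonded directly to C5.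

From the structures the forecaster reasoned that the transition state would spread a delocalized pi system across C8, C2, C3 and C5. It expected the pyridyl ring to extend that system and to stabilise the transition state. It expected this benefit to outweigh the electron-poor character of the ring. It argued that the tert-butyl group would offer no genuine conjugation. The forecaster thought that this group would stay beside the methyl on C2 and would find no relief at the transition state. The forecaster concluded that the 4-pyridyl member would have the lower barrier. It assumed that the reorganization at C4, C5 and C8 would be the same in both members, and it thought that this would limit the gap between them.

Unless something else is named, an energy here is an electronic energy at ωB97M-V/def2-TZVP on geometries from B3LYP-D3(BJ)/def2-SVP in the gas phase, and a barrier is counted from the reactant at its lowest located minimum. On the direction of the effect, the blind forecast that the 4-pyridyl member would have the lower barrier holds: the barrier in electronic energy above the reactant at its lowest located minimum at ωB97M-V/def2-TZVP//B3LYP-D3(BJ)/def2-SVP in the gas phase for the 4-pyridyl member, 57.4 kcal/mol, is lower than that for the tert-butyl member, 60.3 kcal/mol. The blind forecast of 2.0 kcal/mol for the gap by which the 4-pyridyl member would lie below the other, both barriers taken in electronic energy above the reactant at its lowest located minimum at ωB97M-V/def2-TZVP//B3LYP-D3(BJ)/def2-SVP in the gas phase, came out 0.9 kcal/mol too small, which counts as a hit. Set side by side, the barrier in electronic energy above the reactant at its lowest located minimum at ωB97M-V/def2-TZVP//B3LYP-D3(BJ)/def2-SVP in the gas phase of the tert-butyl member lies 2.9 kcal/mol above that of the 4-pyridyl member.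

The transition states come next, and with them the two breaking bonds. The bond orders are of Wiberg's kind, in the IAO basis, at B3LYP-D3(BJ)/def2-SVP. C5 is bonded to C3, the carbon with the varied group, and C8 is bonded to C2. C8-C4 and C5-C4 are about equally far along at the transition state of the 4-pyridyl member, and C8-C4 and C5-C4 are about equally far along at the transition state of the tert-butyl member. Along the path, the transition state is central in both members. Between the members, the two members are about the same in the mean share of their change in bond order that the two breaking bonds have made, the share of its change in bond order that C5-C4 has made, the share of its change in bond order that C8-C4 has made and the synchronicity, all at the transition state.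

As for where the step ends, the reaction energy in electronic energy between the separate, relaxed molecules of the two sides at ωB97M-V/def2-TZVP//B3LYP-D3(BJ)/def2-SVP in the gas phase for the 4-pyridyl member, 26.6 kcal/mol, and that for the tert-butyl member, 26.6 kcal/mol, are about the same. Turning to the method that supplied the geometries, the barrier in electronic energy above the reactant at its lowest located minimum at B3LYP-D3(BJ)/def2-SVP in the gas phase for the tert-butyl member, 58.2 kcal/mol, is higher than that for the 4-pyridyl member, 55.9 kcal/mol.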